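`c1ccc(cc1)[C@@H:4]([C:6]([NH:2][c:5]1c(C(c2ccccc2)=[O:3])cc(Cl)cc1)=[O:7])NC(=O)OC(C)(C)C`

C6-N2 is the bond I start from. `c1ccc(cc1)[C@@H:4]([C:6]([NH:2][c:5]1c(C(c2ccccc2)=[O:3])cc(Cl)cc1)=[O:7])NC(=O)OC(C)(C)C` The step is a rotation about the carbon-nitrogen bond in an N-aryl amide. No bond forms or breaks here, and the start and the end are drawn alike. I read the neighbours first. C6 carries O7 and C4. C4 carries a phenyl ring and the nitrogen of a tert-butyl carbamate. N2 carries H2 and C5, and C5 belongs to a benzene ring. That ring has a chlorine opposite C5. The ring carbon beside C5 holds a benzoyl group, whose oxygen is O3. Counting along the chain from H2, I pass N2, C5, that ring carbon and the ketone carbon, and then I reach O3. The source of both geometries and energies is OrbMol v2, a neural network potential. Now I ask my questions. Which group faces O7 at each end? How far does C6-N2 stretch on the way up? Does N2 fold into a pyramid at the top? Does the contact between H2 and O3 survive? Does N2-C5 stay still? What does the climb cost?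

I take the ends first. In the starting form C5 stands on the side of O7, and in the final form H2 does. The torsion O7-C6-N2-H2 reads 81° at the top of the barrier, against about 180° in the starting form and about 0° in the final form. At the top of the barrier the dihedral angle O7-C6-N2-C5 comes to -119°; it is about 0° in the starting form and about 180° in the final form. Now I read the bonds around the axis. C6-N2 is 1.36 Å in the starting form, 1.42 Å at the top of the barrier and 1.36 Å in the final form. The sum of the three bond angles at N2 reads about 355° at the top of the barrier, against 360° in the starting form and 360° in the final form. At the top of the barrier C6-O7 stands at 1.20 Å; it is 1.22 Å in the starting form and 1.22 Å in the final form. C6-C4 moves from 1.54 Å in the starting form to 1.53 Å at the top of the barrier and to 1.53 Å in the final form. Then I come to the contact I asked about. H2···O3 goes from 1.9 Å in the starting form to 1.9 Å at the top of the barrier and to 3.5 Å in the final form. N2-C5 turns as well on the way. The potential approximates ωB97M-V with def2-TZVPD. Now I turn to the energies. Gas-phase electronic energy is meant, measured from the starting minimum. I note a climb of 15.6 kcal/mol to the saddle point. The path began from a single starting conformer. I also read a return barrier of 10.3 kcal/mol. Counted from the start, the final form is 5.3 kcal/mol higher. Just one of the two ways over the top was followed.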